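`CC(=O)O/[CH:6]=[CH:5]/[C:1](C)=[CH2:8].O=[N+]([O-])[C:2]#[C:4]C(F)(F)F>>CC(=O)O[C@@H:6]1[CH:5]=[C:1](C)[CH2:8][C:4](C(F)(F)F)=[C:2]1[N+](=O)[O-]`

`C[C:1](=[CH2:8])/[CH:5]=[CH:6]/Cl.O=[N+]([O-])[C:2]#[C:4]C(F)(F)F>>C[C:1]1=[CH:5][C@H:6](Cl)[C:2]([N+](=O)[O-])=[C:4](C(F)(F)F)[CH2:8]1`

As drawn, from left to right, either reaction is a Diels-Alder reaction with an alkyne as the dienophile.

The single change between the two structures sits on C6: the acetoxy member carries an acetoxy group there, bonded through its oxygen, and the chloro member carries a chlorine atom. The remaining atoms of the two drawings are identical. Each diene is a chain of four carbons, C8, C1, C5 and C6, with double bonds C8-C1 and C5-C6, a methyl group on C1 and a methylene end at C8. The dienophile of both members is one alkyne, whose triple bond C4-C2 joins C2, bearing a nitro group, to C4, bearing a trifluoromethyl group. In both reactions two bonds form, C8-C4 and C6-C2, and no bond breaks. C8-C1 drops to a single bond, C5-C6 drops to a single bond, C1-C5 rises to a double bond, and C4-C2 drops to a double bond. The changed group stands directly on C6, an end of the diene and an atom that gains a bond, C6-C2. The partner atom of that new bond, C2, is the alkyne carbon with the nitro group. Each product is a ring of six carbons, in the order C6, C5, C1, C8, C4, C2. In it, C6 is a saturated carbon bearing one hydrogen and the changed group, and C8 is a ring methylene between C1 and C4.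

All barriers here are electronic energies in the gas phase; a gap is called only where it is larger than 1.0 kcal/mol; each structure is the one optimised at B3LYP-D3(BJ)/def2-SVP, whatever the level of its energy; either member's barrier starts from the separated molecules. At M06-2X/def2-TZVP the calculation gives 4.0 kcal/mol for the acetoxy member and 8.0 kcal/mol for the chloro member, a gap of 4.0 kcal/mol with the acetoxy member as the lower. At ωB97M-V/def2-TZVP, the acetoxy member has a barrier of 5.0 kcal/mol and the chloro member one of 8.7 kcal/mol; the acetoxy member's is the lower by 3.7 kcal/mol. Between M06-2X/def2-TZVP and ωB97M-V/def2-TZVP the two barriers move by +1.0 kcal/mol (the acetoxy member) and +0.7 kcal/mol (the chloro member); taken as the chloro member's barrier less the acetoxy member's, the gap is +4.0 kcal/mol at M06-2X/def2-TZVP and +3.7 kcal/mol at ωB97M-V/def2-TZVP, a move of 0.3 kcal/mol. Across 248 counted pairs of 278 reactions in this class, a barrier's move has a median size of 0.4 kcal/mol, a gap's move one of 0.2 kcal/mol, and eight of ten gaps move by no more than 0.4 kcal/mol; of the 150 pairs whose gap is called at M06-2X/def2-TZVP, the order at ωB97M-V/def2-TZVP is the same in 142, the reverse in none and too close to call in 8; the class's count takes in this pair too. As for a further pair of this class, carry the gap over from M06-2X/def2-TZVP to ωB97M-V/def2-TZVP unchanged and allow 0.4 kcal/mol, which covers eight cases of ten; the barriers themselves move at least twice as far: 0.4 kcal/mol in the median against 0.2 kcal/mol; the 0.4 kcal/mol comes from the spread of the gaps' moves and says nothing of the error of either level. Here the gap moves by 0.3 kcal/mol, which is within the allowance of 0.4 kcal/mol; the order of the two holds, with the acetoxy member the lower at M06-2X/def2-TZVP as at ωB97M-V/def2-TZVP.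

How often such an estimate holds was counted on some computed cases of the class; for further cases it may hold less often.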